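The bonds to watch stand in the drawing: `C[C:6]1=[CH:5][C:7](=O)[C@@H:9]1C1OCCO1>>C/[C:6]([CH:5]=[C:7]=O)=[CH:9]\C1OCCO1`. C7-C9 breaks. C7-C5 rises to a double bond, C6-C9 rises to a double bond, and C5-C6 drops to a single bond. The structure on the left carries a four-membered ring with a ketone in it and a methyl group on the ring double bond. The ring with the two oxygens hangs on C9 and stays as drawn on both sides.

As drawn, from left to right, this step is an electrocyclic ring opening of a cyclobutenone to a vinylketene.

Anyone planning around this step wants one figure to write down. How high is the climb to the saddle point? Does that figure move when bare electronic energy gives way to the other kinds of energy? And from which point on the reactant side does the count start?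

Energies are given in electronic energy at ωB97M-V/def2-TZVP//B3LYP-D3(BJ)/def2-SVP in the gas phase and a barrier is counted from the reactant at its lowest located minimum, unless something else is named. On that footing the climb to the saddle point comes out as a 28.0 kcal/mol barrier in electronic energy above the reactant at its lowest located minimum at ωB97M-V/def2-TZVP//B3LYP-D3(BJ)/def2-SVP in the gas phase.

Now the kinds of energy, one at a time. Zero-point energy comes in next, and the calculation arrives at a 26.2 kcal/mol barrier in electronic energy with zero-point energy above the reactant at its lowest located minimum at ωB97M-V/def2-TZVP//B3LYP-D3(BJ)/def2-SVP in the gas phase. Going from electronic energy to electronic energy with zero-point energy at B3LYP-D3(BJ)/def2-SVP in the gas phase lowers the barrier, counted from the reactant at its lowest located minimum, by 1.8 kcal/mol. Enthalpy is the next kind, with a 26.3 kcal/mol barrier in enthalpy above the reactant at its lowest located minimum at ωB97M-V/def2-TZVP//B3LYP-D3(BJ)/def2-SVP in the gas phase. Going from electronic energy to enthalpy at B3LYP-D3(BJ)/def2-SVP in the gas phase lowers the barrier, counted from the reactant at its lowest located minimum, by 1.7 kcal/mol.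

Free energy comes next, and the saddle point sits at a 26.2 kcal/mol barrier in free energy (harmonic, 1 atm) above the reactant at its lowest located minimum at ωB97M-V/def2-TZVP//B3LYP-D3(BJ)/def2-SVP in the gas phase. Going from electronic energy to free energy (harmonic, 1 atm) at B3LYP-D3(BJ)/def2-SVP in the gas phase lowers the barrier, counted from the reactant at its lowest located minimum, by 1.8 kcal/mol. With the low modes handled after Grimme, the entry is a 26.2 kcal/mol barrier in free energy (low modes after Grimme, 1 atm) above the reactant at its lowest located minimum at ωB97M-V/def2-TZVP//B3LYP-D3(BJ)/def2-SVP in the gas phase. Going from electronic energy to free energy (low modes after Grimme, 1 atm) at B3LYP-D3(BJ)/def2-SVP in the gas phase lowers the barrier, counted from the reactant at its lowest located minimum, by 1.8 kcal/mol.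

For a dissolved species, the standard state of a free energy is the reference concentration at which that species is counted. On that standard state the harmonic treatment stands at a 26.2 kcal/mol barrier in free energy (harmonic, 1 M) above the reactant at its lowest located minimum at ωB97M-V/def2-TZVP//B3LYP-D3(BJ)/def2-SVP in the gas phase. The treatment of the low modes after Grimme stands at a 26.2 kcal/mol barrier in free energy (low modes after Grimme, 1 M) above the reactant at its lowest located minimum at ωB97M-V/def2-TZVP//B3LYP-D3(BJ)/def2-SVP in the gas phase.

That leaves the starting point of the count. The minimum at the reactant end of the path is a starting point of its own, and from there the climb is a 28.0 kcal/mol barrier in electronic energy above the minimum at the reactant end of the path at ωB97M-V/def2-TZVP//B3LYP-D3(BJ)/def2-SVP in the gas phase.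

Where does the step lead? The step has a reaction energy that comes to 4.1 kcal/mol in electronic energy between the minima at the two ends of the path at B3LYP-D3(BJ)/def2-SVP in the gas phase. It has a reaction energy that comes to 5.4 kcal/mol in electronic energy between the minima at the two ends of the path at ωB97M-V/def2-TZVP//B3LYP-D3(BJ)/def2-SVP in the gas phase.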